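Bonds to make and break in `CCC(=O)[C:9](=[O:8])[C@@H:4](C)[Si:1](C)(C)C>>CCC(=O)/[C:9]([O:8][Si:1](C)(C)C)=[CH:4]\C`: Si1-O8 forms, Si1-C4 breaks. The step drawn here, read from left to right, is a 1,3-shift of a silyl group from carbon to oxygen. Reading the left side, C4 carries a methyl group, a hydrogen and Si1, which bears three methyl groups of its own. C4 is joined to C9, the carbon of the carbonyl group with O8. The neighbouring carbonyl group, with its ethyl group, is drawn alike on both sides. On the right, Si1 is bonded to O8. C4-C9 rises to a double bond. C9-O8 drops to a single bond.

How high is the saddle point of this step? What does "the barrier" mean here: how far does the number move from one kind of energy to the next, and from which point is it counted? And where does the step end up?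

Barriers are counted from the reactant at its lowest located minimum; unless something else is named they are given in electronic energy, in the gas phase, at ωB97M-V/def2-TZVP//B3LYP-D3(BJ)/def2-SVP. For this step the calculation finds a barrier of 32.4 kcal/mol in electronic energy above the reactant at its lowest located minimum at ωB97M-V/def2-TZVP//B3LYP-D3(BJ)/def2-SVP in the gas phase.

Now the kinds of energy, one at a time, starting from that bare electronic number. Zero-point energy is the vibrational energy a molecule keeps even in its lowest vibrational state. Including it, the calculation arrives at a barrier of 31.1 kcal/mol in electronic energy with zero-point energy above the reactant at its lowest located minimum at ωB97M-V/def2-TZVP//B3LYP-D3(BJ)/def2-SVP in the gas phase. Going from electronic energy to electronic energy with zero-point energy at B3LYP-D3(BJ)/def2-SVP in the gas phase lowers the barrier, counted from the reactant at its lowest located minimum, by 1.3 kcal/mol.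

Enthalpy is next, with a barrier of 30.9 kcal/mol in enthalpy above the reactant at its lowest located minimum at ωB97M-V/def2-TZVP//B3LYP-D3(BJ)/def2-SVP in the gas phase. Going from electronic energy to enthalpy at B3LYP-D3(BJ)/def2-SVP in the gas phase lowers the barrier, counted from the reactant at its lowest located minimum, by 1.5 kcal/mol.

The move to free energy brings a barrier of 31.2 kcal/mol in free energy (harmonic, 1 atm) above the reactant at its lowest located minimum at ωB97M-V/def2-TZVP//B3LYP-D3(BJ)/def2-SVP in the gas phase. Going from electronic energy to free energy (harmonic, 1 atm) at B3LYP-D3(BJ)/def2-SVP in the gas phase lowers the barrier, counted from the reactant at its lowest located minimum, by 1.2 kcal/mol. Changing the treatment of the low modes brings me to a barrier of 31.2 kcal/mol in free energy (low modes after Grimme, 1 atm) above the reactant at its lowest located minimum at ωB97M-V/def2-TZVP//B3LYP-D3(BJ)/def2-SVP in the gas phase. Changing the standard state instead gives a barrier of 31.2 kcal/mol in free energy (harmonic, 1 M) above the reactant at its lowest located minimum at ωB97M-V/def2-TZVP//B3LYP-D3(BJ)/def2-SVP in the gas phase. With both changes, the computed figure is a barrier of 31.2 kcal/mol in free energy (low modes after Grimme, 1 M) above the reactant at its lowest located minimum at ωB97M-V/def2-TZVP//B3LYP-D3(BJ)/def2-SVP in the gas phase.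

Then the starting point of the count. A single molecule reacts here, so there is one reactant to count from. Which minimum of it, though? The path itself starts at a minimum of its own, at its reactant end. Counted from there, the calculation has a barrier of 29.2 kcal/mol in electronic energy above the minimum at the reactant end of the path at ωB97M-V/def2-TZVP//B3LYP-D3(BJ)/def2-SVP in the gas phase.

Finally, where the step leads. The step ends with a -14.6 kcal/mol reaction energy in electronic energy between the minima at the two ends of the path at ωB97M-V/def2-TZVP//B3LYP-D3(BJ)/def2-SVP in the gas phase. It also carries a -13.7 kcal/mol reaction energy in electronic energy between the minima at the two ends of the path at B3LYP-D3(BJ)/def2-SVP in the gas phase.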